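Two bonds have to be made in `CC[CH:1]=[N+:6]=[N-:3].C/[CH:9]=[CH:2]/C=O>>CC[C@@H:1]1[N:6]=[N:3][C@@H:2](C=O)[C@@H:9]1C`: C1-C9 forms and N3-C2 forms; C1-N6 drops to a single bond and C9-C2 drops to a single bond. As drawn, from left to right, this step is a 1,3-dipolar cycloaddition of a diazo compound to an alkene. The molecule on the left, diazopropane, is a chain of C1, N6 and N3 with an ethyl group and one hydrogen on C1; N6 carries the formal positive charge and N3 the formal negative charge. Its partner, crotonaldehyde, has a methyl group on C9 and an aldehyde group on C2, and these two groups are drawn on opposite sides of the double bond C9-C2. On the right stands one molecule, a five-membered ring of C1, N6, N3, C2 and C9. All three ring carbons are drawn as stereocentres, each with one hydrogen. The two ring nitrogens, N6 and N3, are joined by a drawn double bond and carry no formal charge in the product. The new bond C1-C9 joins the diazo carbon, with its ethyl group, to the alkene carbon with the methyl group, and the new bond N3-C2 joins the terminal nitrogen to the alkene carbon with the aldehyde group. By reaction energy is meant the difference between the separate, relaxed molecules of the two sides; the energies are electronic, in the gas phase; the geometries come from B3LYP-D3(BJ)/def2-SVP and stay the same at both levels. At B3LYP-D3(BJ)/def2-SVP this step's reaction energy is -28.8 kcal/mol; at ωB97M-V/def2-TZVP it is -35.2 kcal/mol; that is a shift of -6.4 kcal/mol. For this class (719 counted steps), the shift has a median of -5.9 kcal/mol, eight of ten from -7.4 kcal/mol to -4.4 kcal/mol; among those counted, this step lies inside that span. As to a further step of the class, its reaction energy at B3LYP-D3(BJ)/def2-SVP less 5.9 kcal/mol stands for the one at ωB97M-V/def2-TZVP, usually to within 1.5 kcal/mol (how far the span above reaches from its median); the margin tells how well the one level can stand in for the other in this class, not how accurate either is. Worked on this step, -28.8 kcal/mol less 5.9 kcal/mol makes -34.7 kcal/mol; at ωB97M-V/def2-TZVP the calculation gives -35.2 kcal/mol, 0.5 kcal/mol away, inside the margin.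

How often such an estimate holds was counted on some computed cases of the class; for further cases it may hold less often.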